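`C/[CH:5]=[CH:6]\[O:2][B:7](C)C.[CH2:3]=[O:1]`

To make, C5-C3 and B7-O1, and to break, O2-B7, in this step: `C/[CH:5]=[CH:6]\[O:2][B:7](C)C.[CH2:3]=[O:1]>>C[C@@H:5]([CH:6]=[O:2])[CH2:3][O:1][B:7](C)C`.

The step drawn here, read from left to right, is an aldol addition of a boron enolate to an aldehyde over a ring of six in which boron passes from the enolate's oxygen to the aldehyde's.

On the left stand two molecules. `C/[CH:5]=[CH:6]\[O:2][B:7](C)C` is the boron enolate, with O2 on C6 and a double bond between C5 and C6. `[CH2:3]=[O:1]` is formaldehyde, the aldehyde of this step, with a double bond between C3 and O1 and two hydrogens on C3. On the right stands one molecule, `C[B:7](C)[O:1][CH2:3][C@@H:5](C)[CH:6]=[O:2]`, which is an aldehyde as well, its carbonyl group now made of C6 and O2. C5-C6 drops to a single bond, C6-O2 rises to a double bond, and O1-C3 drops to a single bond. C5 carries a methyl group, and the enolate's double bond is drawn cis, with that methyl group and O2 on the same side. In the product C5 is a stereocentre, drawn with a defined configuration. B7 carries two methyl groups. C3 is now a methylene link between C5 and O1.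

The geometries, the harmonic frequencies and the energies all come from one level, B3LYP-D3(BJ)/def2-SVP in the gas phase; both reaction energies are taken between the separate, relaxed molecules of the two sides, the reactant side's energy being taken off the product side's; the class is one in which two molecules become one; each species counts as an ideal gas at 1 atm, 298.15 K; what is called the entropy term is minus the temperature times the change of entropy: plus where entropy is lost, minus where it is gained. The electronic reaction energy of this step, -31.3 kcal/mol, becomes -15.5 kcal/mol in free energy: the correction amounts to +15.8 kcal/mol. By itself the entropy term is +12.6 kcal/mol: of two molecules' translation and rotation only one molecule's is left in the product; zero-point energy and thermal enthalpy make up the other +3.2 kcal/mol of the correction. Leaving the class aside and counting all 30,148 computed steps in which two molecules become one, none larger than 28 non-hydrogen atoms, the middle one of the corrections is +18.1 kcal/mol; four in five stay between +16.0 kcal/mol and +19.8 kcal/mol; so the rule by the count of molecules reads, for a step of no known class: its electronic reaction energy plus 18.1 kcal/mol, with 2.1 kcal/mol as the margin. The margin is too narrow for some kinds of joining, though, whose correction is only about 15 kcal/mol. Taken by itself, this class has 70 counted steps with a median correction of +16.3 kcal/mol, and +15.0 kcal/mol to +16.9 kcal/mol holds four in five; this step's own correction lies inside that range. For a further step of the class: add 16.3 kcal/mol to its electronic reaction energy to obtain the one in free energy; margin 1.3 kcal/mol, and at least four in five of the counted corrections lie that near the median; a margin here is on the correction alone, not on the reaction energy's own accuracy. On this step, by the count of molecules alone, -31.3 kcal/mol plus 18.1 kcal/mol gives -13.2 kcal/mol, which lies 2.3 kcal/mol from the computed -15.5 kcal/mol: outside the count's margin of 2.1 kcal/mol. By the class's median, -31.3 kcal/mol plus 16.3 kcal/mol, the estimate for this step is -15.0 kcal/mol: a gap of 0.5 kcal/mol to the computed -15.5 kcal/mol, inside the class's margin of 1.3 kcal/mol; here the class's rule comes nearer.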